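Student: What happens, bond by bond, when the three-atom chain in this reaction meets the ring that carries the ester group?

Tutor: Let us take it slowly and begin with the drawing itself, `[CH:9]#[N+:1][O-:6].COC(=O)C1=CC(=O)[CH:2]=[CH:7]C1=O>>COC(=O)C1=CC(=O)[C@@H:2]2[O:6][N:1]=[CH:9][C@@H:7]2C1=O`. The chain has C9 at one end, carrying one hydrogen and a triple bond to N1. N1 carries the positive charge, and O6 at the other end carries the negative charge. The second partner is a six-membered ring with two carbonyl groups. C2 and C7 share a double bond in that ring, and each carries one hydrogen. Each of them also sits next to one of the ring carbonyl carbons. On the C7 side, that carbonyl carbon is bonded to the ring carbon bearing the methyl ester group. This carbon has a double bond to the remaining ring carbon, which bears one hydrogen and joins the carbonyl carbon on the C2 side.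

Comparing the two sides of the arrow, two bonds must form, C9-C7 and O6-C2, and they close a new five-membered ring of C9, N1, O6, C2 and C7. C7-C2 drops to a single bond, and C9-N1 stands as a double bond on the product side. The ester group and both ring carbonyl groups are drawn unchanged.

The step drawn here, read from left to right, is a 1,3-dipolar cycloaddition of a nitrile oxide to an alkene.

To follow this step along its path, we need two conventions. Here the level is B3LYP-D3(BJ)/def2-SVP in the gas phase, energies are told in electronic energy and a barrier is measured from the complex of the two partners, save where something else is named. The bond orders are of Wiberg's kind, in the IAO basis.

Now look at the atoms that have to join, C9 with C7 and O6 with C2: at 4% of the stretch of the path in which the bonds change, the electronic energy at B3LYP-D3(BJ)/def2-SVP in the gas phase is 7.5 kcal/mol above the complex of the two partners, with C9-C7 at 2.56 Å (bond order 0.06), O6-C2 at 2.59 Å (0.05).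

Where does the transition state lie? The transition state is reached at 34% of the stretch of the path in which the bonds change.

How high does it stand? The calculation gives a barrier of 14.1 kcal/mol at B3LYP-D3(BJ)/def2-SVP in the gas phase, in electronic energy, above the complex of the two partners. Beside that value stands a barrier of 16.2 kcal/mol at ωB97M-V/def2-TZVP//B3LYP-D3(BJ)/def2-SVP in the gas phase, in electronic energy, above the complex of the two partners.

How far have the two forming bonds come at the transition state? Early or late is judged here by the bond orders: on average the two forming bonds have come 29% of their way at the transition state (early under 40%, late over 60%), which makes it early; the place on the way, in per cent of the stretch, is a second measure. Along the path the bonds change in one stage.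

Now look again at C9-C7 and O6-C2, the two new bonds: at 97% of the stretch of the path in which the bonds change, the electronic energy at B3LYP-D3(BJ)/def2-SVP in the gas phase is 20.3 kcal/mol below the complex of the two partners, with C9-C7 at 1.53 Å (bond order 0.95), O6-C2 at 1.64 Å (0.80).

From the point at 97% of that stretch the energy has 5.5 kcal/mol yet to fall to the minimum at the product end of the path. The step as a whole has a reaction energy of -25.8 kcal/mol at B3LYP-D3(BJ)/def2-SVP in the gas phase, in electronic energy, between the minima at the two ends of the path. This step's reaction energy is better taken from ωB97M-V/def2-TZVP, which on the same geometries gives -35.6 kcal/mol.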